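In `C[S@:4](=O)[O:9][CH2:2][C:8]([N+](=O)[O-])=[CH2:6]>>C[S@@:4](=O)([CH2:6][C:8]([N+](=O)[O-])=[CH2:2])=[O:9]` the bond to be made is C6-S4 and the bond to be broken is C2-O9. The step drawn here, read from left to right, is a [2,3] rearrangement of an allyl sulfinate to an allyl sulfone. In the reactant, S4 carries a methyl group and a doubly bonded oxygen, and it has a single bond to O9. O9 is in turn bonded to the methylene carbon C2. C2 is joined to C8, which bears a nitro group and has a double bond to the terminal methylene carbon C6. At the saddle point the reacting atoms S4, O9, C2, C8 and C6 form a ring of five atoms. The drawing also requires a shift of the double bond: C8-C2 rises to a double bond and C6-C8 drops to a single bond. At sulfur, O9-S4 rises to a double bond. In the product, S4 bears two doubly bonded oxygens and the new bond to C6; C6 is now a methylene carbon between S4 and C8, and C2 is the terminal methylene carbon. In this class one molecule passes through the saddle point; level, geometries and harmonic frequencies: B3LYP-D3(BJ)/def2-SVP, gas phase; both barriers count from the reactant at its lowest located minimum. The energy that vibrations keep at absolute zero, the zero-point energy, differs between starting point and saddle point: that difference is added to the electronic barrier. The electronic barrier of this step, 32.1 kcal/mol, becomes 31.6 kcal/mol with zero-point energy: the correction amounts to -0.5 kcal/mol. Counted over 48 of the class's steps, the correction has a median of -1.1 kcal/mol; the middle four fifths reach from -1.4 kcal/mol to -0.9 kcal/mol; the step told here lies over that range. An estimate for a further step of the class: its electronic barrier with 1.1 kcal/mol taken off, give or take 0.3 kcal/mol; at least four counted steps in five bear that out. Checked on this step itself: 31.0 kcal/mol from the rule, 31.6 kcal/mol from the calculation, a distance of 0.6 kcal/mol, outside the margin.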